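Which bonds have to be made and broken in the step `C[C@H:8]1[CH2:2][C:1](C(F)F)=[N:9]1>>C/[CH:8]=[N:9]/[C:1](C(F)F)=[CH2:2]`? The step drawn here, read from left to right, is a four-electron ring opening of a 1-azetine. C2-C8 is the bond that breaks, and it is a ring bond. No bond forms between atoms that are unbonded in the reactant, and the other three changes are changes of bond order. C2-C1 rises to a double bond. N9-C8 rises to a double bond. C1-N9 drops to a single bond.

The ring of the reactant has four members: C8, C2, C1 and N9, in that order around it. Its one double bond is C1-N9. C1 carries the difluoromethyl group, with two fluorine atoms and one hydrogen on its carbon, and C1 itself bears no hydrogen. C2 is a methylene carbon between C1 and C8. C8 bears a methyl group and one hydrogen, and it is the one stereocentre as drawn. N9 bears no hydrogen and is bonded to its two ring neighbours alone.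

In the electron count, two electrons come from the C2-C8 bond and two from the second bond of C1-N9. The methyl group remains on C8, the difluoromethyl group remains on C1, and no hydrogen changes its atom, so reactant and product are isomers.

The product is an open chain with two double bonds joined through N9. C2 is now a terminal methylene end, and C8 is no longer a stereocentre. As drawn, the methyl group and C1 lie on opposite sides of the new double bond at N9.

B3LYP-D3(BJ)/def2-SVP, gas phase, for energies, geometries and harmonic frequencies alike; in this class one molecule passes through the saddle point, and both barriers count from the reactant at its lowest located minimum. Added here is the change in zero-point energy, the energy that a molecule's vibrations keep even at absolute zero. This reaction's barrier: 31.9 kcal/mol in electronic energy, 29.8 kcal/mol with zero-point energy; the correction is -2.1 kcal/mol. In the 329 reactions counted for this class the median correction is -1.8 kcal/mol, four in five from -2.1 kcal/mol to -1.5 kcal/mol. Among these reactions a correction of -1.8 kcal/mol brought the electronic barrier to the one with zero-point energy, within a margin of 0.3 kcal/mol, in at least four cases in five. For this reaction the median correction gives 30.1 kcal/mol, the computed barrier 29.8 kcal/mol: a gap of 0.3 kcal/mol, inside the margin.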